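Look at the reactant `CO[C@@H:1]([CH2:5][CH:8]=[CH2:7])[CH:9]=[CH2:2]` and you see what sits where. C1 is a saturated carbon that carries a methoxy group, a vinyl arm through C9 and an allyl arm through C5. The six carbons C1, C9, C2, C7, C8 and C5 make up the reacting chain. What must happen to reach `CO/[CH:1]=[CH:9]\[CH2:2][CH2:7][CH:8]=[CH2:5]`? C5-C1 breaks and C7-C2 forms. C1-C9 rises to a double bond and C9-C2 drops to a single bond. C8-C5 rises to a double bond and C7-C8 drops to a single bond. At the saddle point the six atoms form a ring in a chair shape. In the product the methoxy group stands on a carbon of a double bond.

What would you guess from the drawing alone? The forecaster reasoned that an oxygen lone pair next to the new double bond should stabilise the product. It therefore expected energy to be released on rearrangement. For the climb, the forecaster argued that the methoxy group on C1 would weaken the bond that breaks and make the passage easier. It thought that counting from the best reactant conformer would add something back.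

Now you need a convention: the level is ωB97M-V/def2-TZVP//B3LYP-D3(BJ)/def2-SVP in the gas phase and the energies are given in electronic energy, unless something else is named; a barrier is counted from the reactant at its lowest located minimum. With that settled, the calculation gives a barrier of 38.6 kcal/mol in electronic energy above the reactant at its lowest located minimum at ωB97M-V/def2-TZVP//B3LYP-D3(BJ)/def2-SVP in the gas phase. On the height of the climb, the blind forecast of 28.0 kcal/mol for the barrier in electronic energy above the reactant at its lowest located minimum at ωB97M-V/def2-TZVP//B3LYP-D3(BJ)/def2-SVP in the gas phase came out 10.6 kcal/mol too low.

Which other numbers describe the same saddle point? Take the kind of energy and walk through it. For the vibrational ground state, going from electronic energy to electronic energy with zero-point energy moves the barrier by 0.6 kcal/mol, which counts as about the same. The enthalpy of activation is the difference in heat content between the saddle point and the reactant, thermal energy included. According to the calculation, going from electronic energy to enthalpy lowers the barrier by 1.4 kcal/mol. Next, the calculation gives a barrier of 39.6 kcal/mol in free energy (harmonic, 1 atm) above the reactant at its lowest located minimum at ωB97M-V/def2-TZVP//B3LYP-D3(BJ)/def2-SVP in the gas phase. With the soft vibrations handled differently, it gives a barrier of 39.1 kcal/mol in free energy (low modes after Grimme, 1 atm) above the reactant at its lowest located minimum at ωB97M-V/def2-TZVP//B3LYP-D3(BJ)/def2-SVP in the gas phase. Changing the standard state, the calculation gives a barrier of 39.1 kcal/mol in free energy (low modes after Grimme, 1 M) above the reactant at its lowest located minimum at ωB97M-V/def2-TZVP//B3LYP-D3(BJ)/def2-SVP in the gas phase.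

From where do you count? There is a second starting point, and from it the calculation gives a barrier of 36.8 kcal/mol in electronic energy above the minimum at the reactant end of the path at ωB97M-V/def2-TZVP//B3LYP-D3(BJ)/def2-SVP in the gas phase.

And the balance between the two sides? The calculation gives a reaction energy of -1.3 kcal/mol in electronic energy between the separate, relaxed molecules of the two sides at ωB97M-V/def2-TZVP//B3LYP-D3(BJ)/def2-SVP in the gas phase. On that balance, the blind forecast of -6.0 kcal/mol for the reaction energy in electronic energy between the separate, relaxed molecules of the two sides at ωB97M-V/def2-TZVP//B3LYP-D3(BJ)/def2-SVP in the gas phase came out 4.7 kcal/mol too low.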